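The diene `CO[C:6]([CH:9]=[CH2:4])=[CH2:2]` carries a methoxy group on its inner carbon C6. C6 is bonded to the methylene end C2 and to C9, and C9 is bonded to the second methylene end C4. The dienophile `C[C:3](C=O)=[CH2:7]` has a methyl group and a formyl group on C3, and the other carbon of its double bond, C7, is a methylene end. The ends of the two molecules can pair up in two ways, and each pairing comes in an endo and an exo form, which gives four rival paths from the same starting structures.

The para paths are drawn as `CO[C:6]([CH:9]=[CH2:4])=[CH2:2].C[C:3](C=O)=[CH2:7]>>CO[C:6]1=[CH:9][CH2:4][C@:3](C)(C=O)[CH2:7][CH2:2]1`: C4-C3 and C2-C7 form. In the para ring, C3 stands opposite C6, three bonds from it either way round. The meta paths are drawn as `CO[C:6]([CH:9]=[CH2:4])=[CH2:2].C[C:3](C=O)=[CH2:7]>>CO[C:6]1=[CH:9][CH2:4][CH2:7][C@:3](C)(C=O)[CH2:2]1`: C4-C7 and C2-C3 form. In the meta ring, C3 stands two bonds from C6, with C2 between them. On every path C9-C6 rises to a double bond, while C4-C9 and C6-C2 drop to single bonds, and the double bond between C3 and C7 drops to a single bond. The two para paths lead to `CO[C:6]1=[CH:9][CH2:4][C@:3](C)(C=O)[CH2:7][CH2:2]1`. The exo meta path leads to `CO[C:6]1=[CH:9][CH2:4][CH2:7][C@:3](C)(C=O)[CH2:2]1` and the endo meta path to `CO[C:6]1=[CH:9][CH2:4][CH2:7][C@@:3](C)(C=O)[CH2:2]1`, but these two are mirror images, and each path gives both enantiomers. Endo and exo name the place of the formyl group: endo means that it points towards the diene's two inner carbons, exo that it points away from them. At every transition state the reacting atoms form a ring of six atoms, and the formyl group is s-cis.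

The forecaster reasoned that the methoxy group on C6 would make C2 the more nucleophilic end of the diene. It thought that the formyl group on C3 would leave C7 as the electron-poor carbon of the dienophile. The forecaster thought that joining C2 to C3 would be a mismatch in electronic terms. The forecaster expected that both meta barriers would lie above both para barriers. The forecaster judged that the methyl group on C3 would decide between endo and exo, and it expected exo to lie slightly below endo in each pair.

Unless the sentence names something else, read every energy as electronic energy at ωB97M-V/def2-TZVP on geometries from B3LYP-D3(BJ)/def2-SVP in the gas phase and every barrier as measured from the separated molecules. The blind forecast that the barriers would rise in the order the exo para path, the endo para path, the exo meta path and the endo meta path does not hold: in rising order of the barrier in electronic energy above the separated molecules at ωB97M-V/def2-TZVP//B3LYP-D3(BJ)/def2-SVP in the gas phase: the endo para path, 18.1 kcal/mol; the exo para path, 20.9 kcal/mol, and the endo meta path, 21.2 kcal/mol, and the exo meta path, 21.6 kcal/mol, about the same.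

Within the para pair, the endo para path is favoured over the exo para path, of the paths computed, and the barrier in electronic energy above the separated molecules at ωB97M-V/def2-TZVP//B3LYP-D3(BJ)/def2-SVP in the gas phase of the exo para path lies 2.8 kcal/mol above that of the endo para path. For the meta paths, the barrier in electronic energy above the separated molecules at ωB97M-V/def2-TZVP//B3LYP-D3(BJ)/def2-SVP in the gas phase of the exo meta path lies 3.5 kcal/mol above that of the endo para path, and the barrier in electronic energy above the separated molecules at ωB97M-V/def2-TZVP//B3LYP-D3(BJ)/def2-SVP in the gas phase of the endo meta path lies 3.1 kcal/mol above that of the endo para path. Across the series the calculation gives a range of 3.5 kcal/mol between the lowest and the highest value of the barrier in electronic energy above the separated molecules at ωB97M-V/def2-TZVP//B3LYP-D3(BJ)/def2-SVP in the gas phase in the series.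

By bond order is meant the Wiberg bond order in the IAO basis, by charge the IAO charge, at B3LYP-D3(BJ)/def2-SVP. How far have the new bonds come at these four transition states? On the endo para path, C2-C7 has made 43% of its change in bond order at the transition state of the endo para path, and C4-C3 has made 11% of its change in bond order. The exo meta path makes the other pair of bonds: C4-C7 has made 50% of its change in bond order at the transition state of the exo meta path, and C2-C3 has made 22% of its change in bond order. The exo para path has the bonds of the endo para path: C2-C7 has made 51% of its change in bond order at the transition state of the exo para path, and C4-C3 has made 16% of its change in bond order. The endo meta path has the bonds of the exo meta path: C4-C7 has made 50% of its change in bond order at the transition state of the endo meta path, and C2-C3 has made 20% of its change in bond order.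

Two questions can be put to these numbers, one on position along the path and one on the two new bonds of each path. As to position, the transition state is early in all four paths. In the para pair, at the transition state of the endo para path, C4-C3 is less advanced than C2-C7, and C2-C7 is further along than C4-C3 at the transition state of the exo para path. In the meta pair, at the transition state of the exo meta path, C4-C7 is further along than C2-C3, and at the transition state of the endo meta path, C2-C3 is less advanced than C4-C7.

The charges on the reacting carbons come next, with the methylene ends of the diene. In rising order of the charge on C4 at the transition state: the endo para path, -0.26 e, and the exo para path, -0.26 e, about the same; the endo meta path, -0.23 e, and the exo meta path, -0.23 e, about the same. In rising order of the charge on C2 at the transition state: the endo meta path, -0.35 e, and the exo meta path, -0.35 e, about the same; the exo para path, -0.31 e, and the endo para path, -0.29 e, about the same. On the dienophile, the endo para path shows C3 with a charge of -0.08 e at the transition state of the endo para path and C7 with a charge of -0.22 e. The exo meta path shows C7 with a charge of -0.25 e at the transition state of the exo meta path and C3 with a charge of -0.02 e. The exo para path shows C3 with a charge of -0.07 e at the transition state of the exo para path and C7 with a charge of -0.22 e. The endo meta path shows C7 with a charge of -0.24 e at the transition state of the endo meta path and C3 with a charge of -0.03 e.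

The products of all four paths are six-membered rings. For the reaction as a whole, in rising order of the reaction energy in electronic energy between the separate, relaxed molecules of the two sides at ωB97M-V/def2-TZVP//B3LYP-D3(BJ)/def2-SVP in the gas phase: the endo meta path, -43.4 kcal/mol, and the exo meta path, -43.4 kcal/mol, and the endo para path, -43.2 kcal/mol, and the exo para path, -43.2 kcal/mol, about the same.

A second set of barriers comes from the calculation that supplied the geometries. The endo para path has a barrier on the endo para path of 9.2 kcal/mol in electronic energy above the separated molecules at B3LYP-D3(BJ)/def2-SVP in the gas phase, and the exo meta path has a barrier on the exo meta path of 13.8 kcal/mol in electronic energy above the separated molecules at B3LYP-D3(BJ)/def2-SVP in the gas phase. The exo para path has a barrier on the exo para path of 12.6 kcal/mol in electronic energy above the separated molecules at B3LYP-D3(BJ)/def2-SVP in the gas phase, and the endo meta path has a barrier on the endo meta path of 13.3 kcal/mol in electronic energy above the separated molecules at B3LYP-D3(BJ)/def2-SVP in the gas phase.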